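`C/[N:3]=[CH:1]/C.C[NH:6][CH2:2]O`

C2 carries a hydroxyl group and is bonded to N6, which bears a methyl group and a hydrogen. C1 carries a methyl group and stands in a double bond to N3, which bears a methyl group as well. The reaction as drawn is `C/[N:3]=[CH:1]/C.C[NH:6][CH2:2]O>>C[N:3]([CH:1](C)[NH:6]C)[CH2:2]O`. Two bonds form, N6-C1 and C2-N3, while C2-N6 breaks and C1-N3 drops to a single bond. The reacting atoms form a ring of four atoms at the transition state.

From the structures the forecaster expected N3 to be the best nucleophile of the system, on the mistaken premise that N6 is tied up on C2; N6 in fact keeps its lone pair, and an amine nitrogen is usually more nucleophilic than an imine nitrogen. The hydroxyl oxygen would push electron density toward C2 as C2-N6 stretched, and C2 should therefore accept N3 readily. N3 should reach C2 in a substitution-like manner, and N6, on that mistaken premise, would swing onto C1 only once it was freed from C2. The forecaster expected C2-N3 to change before N6-C1. It pictured a path in two stages through a single transition state, with no true intermediate between them. It reasoned that this transition state would be central, with C2 in mid-transfer and the attack on C1 only beginning. The four-centre arrangement should make that transition state costly even with help from the hydroxyl group.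

For what follows, the level is B3LYP-D3(BJ)/def2-SVP in the gas phase and the energies are given in electronic energy, unless something else is named; a barrier is counted from the complex of the two partners. By bond order is meant the Wiberg bond order in the IAO basis, by charge the IAO charge.

How do N6-C1, C2-N3 and C2-N6 stand near the start of the stretch? At 1% of the stretch of the path in which the bonds change the electronic energy at B3LYP-D3(BJ)/def2-SVP in the gas phase is 19.7 kcal/mol above the complex of the two partners, with N6-C1 at 2.24 Å (bond order 0.13), C2-N3 at 2.98 Å (0.00), C2-N6 at 1.44 Å (1.00).

Where does the transition state lie? The transition state comes at 64% of the stretch of the path in which the bonds change.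

How do the three bonds stand there? At 64% of the stretch of the path in which the bonds change the electronic energy at B3LYP-D3(BJ)/def2-SVP in the gas phase is 70.2 kcal/mol above the complex of the two partners, with N6-C1 at 1.47 Å (bond order 0.94), C2-N3 at 2.31 Å (0.37), C2-N6 at 2.09 Å (0.39). At the transition state, N6-C1 is further along than C2-N3. The blind forecast that the transition state would be central does not hold: judged by how far the bond changes have come, the transition state is late.

How high does the path reach at that point? The calculation arrives at a 70.2 kcal/mol barrier in electronic energy above the complex of the two partners at B3LYP-D3(BJ)/def2-SVP in the gas phase. Next to it stands a 76.0 kcal/mol barrier in electronic energy above the complex of the two partners at ωB97M-V/def2-TZVP//B3LYP-D3(BJ)/def2-SVP in the gas phase. The blind forecast of 31.0 kcal/mol for the barrier in electronic energy above the complex of the two partners at B3LYP-D3(BJ)/def2-SVP in the gas phase was 39.2 kcal/mol too low.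

Do the bonds change together or one after the other? Along the path N6-C1 changes before C2-N6. N6-C1 is half changed at 24% of the stretch of the path in which the bonds change, and C2-N3 is half changed at 70% of that stretch. Concerning the sequence, the blind forecast that C2-N3 would change before N6-C1 along the path does not hold: along the path C2-N3 lags behind N6-C1. The forecast that the path would run in two stages holds: the path runs in two stages through a single transition state, with no minimum between them.

Then C2-N3 and C2-N6 are the bonds to look at. At 76% of the stretch of the path in which the bonds change the electronic energy at B3LYP-D3(BJ)/def2-SVP in the gas phase is 65.1 kcal/mol above the complex of the two partners, with N6-C1 at 1.45 Å (bond order 0.98), C2-N3 at 2.19 Å (0.58), C2-N6 at 2.30 Å (0.17).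

The point at 76% of that stretch is not the path's end: its energy stands 76.6 kcal/mol above the minimum at the product end of the path. The step has a -11.5 kcal/mol reaction energy in electronic energy between the minima at the two ends of the path at B3LYP-D3(BJ)/def2-SVP in the gas phase.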